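Look at the labels in `O=[C:4]1[CH2:7][C@H:3](C(F)(F)F)[CH2:5]1>>O=[C:4]=[CH2:7].FC(F)(F)[CH:3]=[CH2:5]` and name the bonds that have to change: C7-C3, C5-C4, C7-C4 and C3-C5. What is the molecule on the left? It is `O=[C:4]1[CH2:7][CH:3](C(F)(F)F)[CH2:5]1`, a ring of four carbon atoms with one carbonyl group in it. Walk round the ring with me. C4 is the carbonyl carbon, and it carries the oxygen. C4 is bonded to C7 on one side and to C5 on the other, and both C7 and C5 are methylene carbons. C3 is the fourth ring atom: it is bonded to C7 and to C5, and it holds one hydrogen and the trifluoromethyl group.

And on the right? You find two molecules: `[CH2:7]=[C:4]=O`, which holds C4 and C7, and `[CH2:5]=[CH:3]C(F)(F)F`, which holds C3 and C5.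

The step drawn here, read from left to right, is a [2+2] cycloreversion of a cyclobutanone to a ketene and an alkene.

Now take the ring apart bond by bond. Which bonds go? C7-C3 breaks, and C5-C4 breaks. Those two sides of the ring share no atom, so the ring opens into two separate molecules. What becomes of the other two ring bonds? C7-C4 rises to a double bond, and C3-C5 rises to a double bond. The carbon-oxygen double bond stays on C4, so C4 ends up with two double bonds, one to the oxygen and one to C7.

What does this step bear at its reacting atoms? C4 bears the oxygen. C7 and C5 bear two hydrogens each. C3 bears one hydrogen and the trifluoromethyl group, and that group stays on C3 in the alkene, where C5 is the methylene end. Now read the two breaking bonds by their ends. C7-C3 joins a methylene carbon to the carbon with the trifluoromethyl group. C5-C4 joins a methylene carbon to the carbonyl carbon. So each of these two bonds has one plain methylene end and one end that carries something else.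

Now follow these bonds along the path from the ring to the two molecules. Where do C7-C3 and C5-C4 stand at the saddle point?

A bond's progress is the share made of its change in Wiberg bond order from end to end of the path; the energies, electronic, in the gas phase, at B3LYP-D3(BJ)/def2-SVP, count from the minimum at the reactant end of the path. The step has a barrier of 57.7 kcal/mol and a reaction energy of +26.0 kcal/mol. At the saddle point C7-C3 measures 2.52 Å (bond order 0.31) and C5-C4 measures 1.79 Å (bond order 0.56). On the mean the two breaking bonds have come 55% of their way at the saddle point; the 32 steps of its class computed alike show a median of 52%, eight of ten between 49% and 56%: this step lies at the upper edge of that span. Up to a reaction energy of +22.7 kcal/mol, their median, these steps make up the less uphill half, with saddle points at a median of 51%; the other half at 52%: in this class the two halves do not part clearly; this step is of the more uphill half. Three classes computed alike, in the order of their median reaction energies, each with that median and with the median of how far the bonds have come at its saddle points: 145 steps of the kind a 1,3-dipolar cycloaddition of an azide to an alkyne: -66.6 kcal/mol, 22%; 68 steps of the kind a [2+2] cycloaddition of two ketenes to a cyclobutane-1,3-dione: -27.8 kcal/mol, 39%; this step's own class, 32 steps: +22.7 kcal/mol, 52%. Of every 100 steps of this step's class 97 have the bond in C7-C3's place further along at the saddle point, 0 the one in C5-C4's place, and in 3 the two are level or no call can be made; in this step C7-C3 is the further along.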